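`O=[N+]([O-])c1cccc(-c2cccc(-[c:3]3[o:6][c:2](=O)[s:4][n:9]3)c2)c1`

On the ring carbon C3 sits a benzene ring, which carries a second benzene ring at its meta position, and that second ring carries a nitro group, also meta: `O=[N+]([O-])c1cccc(-c2cccc(-[c:3]3[o:6][c:2](=O)[s:4][n:9]3)c2)c1>>O=[C:2]=[O:6].O=[N+]([O-])c1cccc(-c2cccc([C:3]#[N+:9][S-:4])c2)c1`. As drawn, from left to right, this step is a loss of carbon dioxide from a 1,3,4-oxathiazol-2-one to a nitrile sulfide.

As someone who has to make the substrate, I start with the heterocycle. It is a five-membered ring running C3, O6, C2, S4, N9, with N9 closing back onto C3. C3 has O6 and N9 as its ring neighbours, and the aryl group is its one substituent. C2 stands between O6 and S4 and carries the carbonyl oxygen outside the ring. O6, S4 and N9 carry no substituent, and the ring has no hydrogen on it. The nitro group stands on the outer benzene ring and has no part in the bonds that change.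

Two ring bonds break: C3-O6 and S4-C2. These two breaks split the ring into two pieces, one holding C2, O6 and the carbonyl oxygen, the other holding C3, N9 and S4. Nitrogen N9 and sulfur S4 stay joined throughout. C2-O6 rises to a double bond, and C2 now bears two doubly bound oxygens, as carbon dioxide. C3-N9 rises to a triple bond. C3 now bears the aryl group and N9. N9 has a formal positive charge, and S4 is a terminal sulfur with a formal negative charge.

Electronic energies in the gas phase, barriers from the reactant at its lowest located minimum; both levels on geometries from B3LYP-D3(BJ)/def2-SVP. This step's barrier is 34.2 kcal/mol at B3LYP/def2-SVP and 34.0 kcal/mol at B3LYP-D3(BJ)/def2-SVP: it moves by -0.2 kcal/mol. Its class, 97 steps computed alike, has a median of -0.2 kcal/mol for that change, with eight of ten from -0.4 kcal/mol to -0.1 kcal/mol: this step lies inside that span. The class's median move, -0.2 kcal/mol, is small: what counts on a next step of this class computed alike is the allowance: the barrier at B3LYP/def2-SVP with the median added came within 0.2 kcal/mol of the barrier at B3LYP-D3(BJ)/def2-SVP in eight of ten or more of these steps. Held against this step: the sum, 34.0 kcal/mol, lies 0.0 kcal/mol from the barrier at B3LYP-D3(BJ)/def2-SVP, 34.0 kcal/mol: inside the allowance. B3LYP-D3(BJ)/def2-SVP puts this step's barrier too low: on the same geometries ωB97M-V/def2-TZVP gives 41.6 kcal/mol.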